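The methoxycarbonyl member: `Clc1ccc([C:8]#[N+:1][S-:6])cc1.COC(=O)[CH:5]=[CH2:2]>>COC(=O)[C@@H:5]1[S:6][N:1]=[C:8](c2ccc(Cl)cc2)[CH2:2]1`. The methylthio member: `Clc1ccc([C:8]#[N+:1][S-:6])cc1.CS[CH:5]=[CH2:2]>>CS[C@@H:5]1[S:6][N:1]=[C:8](c2ccc(Cl)cc2)[CH2:2]1`.

One class holds both reactions shown: taken from left to right as drawn, either one is a 1,3-dipolar cycloaddition of a nitrile sulfide to an alkene.

Same in both members: the left-hand side starts from one nitrile sulfide, `Clc1ccc([C:8]#[N+:1][S-:6])cc1`, a chain of C8, N1 and S6 with a chlorophenyl ring on C8, the chlorine para to the point of attachment. N1 carries a formal plus charge and S6 a formal minus charge. Its partner on the left-hand side is an alkene with one substituent, double bond C2-C5, C2 being the methylene end. The right-hand side of each member is a single molecule built on a five-membered ring of S6, N1, C8, C2 and C5.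

Two bonds form, the same two in both members: C8-C2 and S6-C5. Gone are the triple bond of C8-N1, a double bond on the right-hand side, and the double bond of C2-C5, which drops to a single bond. Both of those atom pairs stay joined. The formal charges on N1 and S6 are gone too.

The one changed group sits on C5. In the methoxycarbonyl member it is the ester group, joined to C5 through its carbonyl carbon. In the methylthio member it is a methyl on sulfur, joined to C5 through that sulfur, an atom separate from S6. On the left-hand side C5 is the substituted alkene carbon; on the right-hand side it is the ring carbon bonded to S6 and C2. On either side the group stands directly on an atom whose bonds change.

One definition serves both members: right-hand side less left-hand side, taken between the separate, relaxed molecules of the two sides; the structures of reactants and products were optimised once, at B3LYP-D3(BJ)/def2-SVP, and their harmonic frequencies come from that level too; a difference of 1.0 kcal/mol or less is too close to call; above that, the lower reaction energy is the more negative or less positive one; the four reaction energies are computed at B3LYP-D3(BJ)/def2-SVP for the gas phase; free energy is meant at 298.15 K, with each molecule as an ideal gas at 1 atm; where two molecules become one, the free motion of two is traded for vibration in one, and the entropy so lost puts the reaction energy in free energy above the electronic one.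

The methoxycarbonyl member has a reaction energy of -44.5 kcal/mol in electronic energy, the methylthio member one of -47.0 kcal/mol; the methylthio member's reaction energy is the lower of the two, by 2.5 kcal/mol.

In free energy, -28.1 kcal/mol is computed as the reaction energy of the methoxycarbonyl member, -29.0 kcal/mol as that of the methylthio member; the two differ by 0.9 kcal/mol: too close to call.

The difference, the methylthio member's reaction energy less the methoxycarbonyl member's, is what a formal exchange would cost or give: the methylthio member's reaction forwards together with the methoxycarbonyl member's backwards.

The shifts from electronic energy to free energy are +16.4 kcal/mol (the methoxycarbonyl member) and +18.0 kcal/mol (the methylthio member); the difference reads -2.5 kcal/mol in electronic energy and -0.9 kcal/mol in free energy and so changes by 1.6 kcal/mol.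

Within the class (1,131 counted pairs from 621 reactions), the median sizes are 17.4 kcal/mol for the shift of a reaction energy and 0.7 kcal/mol for the change of a difference; in eight pairs out of ten the change stays at 1.4 kcal/mol or less; a lower member can be named in electronic energy in 879 pairs: in free energy the same member is lower in 802, the other in none, and the call is too close in 77; that count includes this pair.

For a pair of the class that was not counted, no correction is applied: the difference in electronic energy is taken over in free energy, and eight times out of ten that misses by 1.4 kcal/mol or less; in 802 of the 879 ranked pairs the lower member stays the same; the 0.7 kcal/mol of a difference compares with 17.4 kcal/mol for a reaction energy on its own: at least double; the 1.4 kcal/mol reflects how the differences scatter, not how accurate the harmonic treatment is.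

In this pair the difference changes by 1.6 kcal/mol, outside the rule's 1.4 kcal/mol; in electronic energy the lower reaction energy belongs to the methylthio member; in free energy the call is too close.

How often such an estimate holds was counted on some computed cases of the class; for further cases it may hold less often.

B3LYP-D3(BJ)/def2-SVP puts the electronic reaction energies too high: on the same geometries ωB97M-V/def2-TZVP gives -52.4 kcal/mol for the methoxycarbonyl member and -54.1 kcal/mol for the methylthio member.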